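`CC(=O)[CH:8]=[N+:3]=[N-:9].FC(F)[C:6]#[CH:1]>>CC(=O)[C@@H:8]1[N:3]=[N:9][CH:1]=[C:6]1C(F)F`

`[CH2:8]=[N+:3]=[N-:9].FC(F)[C:6]#[CH:1]>>FC(F)[C:6]1=[CH:1][N:9]=[N:3][CH2:8]1`

Each of the two reactions drawn here, read from left to right, is a 1,3-dipolar cycloaddition of a diazo compound to an alkyne.

The alkyne partner stays the same in both reactions: a terminal alkyne with a hydrogen on C1 and a difluoromethyl group on C6. Each diazo compound is a chain of three atoms, C8 joined to N3 and N3 joined to N9, with a positive formal charge on N3 and a negative one on N9. Two bonds form, C8-C6 and N9-C1, and as drawn no bond breaks. C8-N3 drops to a single bond, and C6-C1, a triple bond in the alkyne, stands as a double bond in the product. The one group that changes sits on C8, the diazo carbon, a reacting atom that takes on the new bond C8-C6. The acetyl member has an acetyl group there, joined to C8 through its carbonyl carbon, beside a hydrogen. The hydrogen member has a hydrogen in that place. Its diazo compound is diazomethane, with a methylene end at C8. Each product is a five-membered ring of C8, N3, N9, C1 and C6, with double bonds between N3 and N9 and between C1 and C6. The difluoromethyl group stays on C6. In the acetyl member's product C8 is a stereocentre, drawn as one enantiomer; in the hydrogen member's product C8 is a ring methylene.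

The level B3LYP-D3(BJ)/def2-SVP and the gas phase hold for every barrier here; the two barriers have one kind of zero: the separated molecules; at 1.0 kcal/mol or less a gap counts as too close to call; both kinds of energy rest on the geometries computed at B3LYP-D3(BJ)/def2-SVP, and the harmonic frequencies are computed there too; a free energy here means 298.15 K and an ideal gas at 1 atm for every molecule; the free energy, unlike the electronic energy, counts that two separate molecules give up free motion to reach one saddle point.

In electronic energy the barrier is 11.3 kcal/mol for the acetyl member and 7.1 kcal/mol for the hydrogen member: the two lie 4.2 kcal/mol apart, and the hydrogen member has the lower barrier.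

For the acetyl member the barrier in free energy is 24.7 kcal/mol, for the hydrogen member it is 19.6 kcal/mol, a gap of 5.1 kcal/mol with the hydrogen member as the lower.

With the change of the kind of energy the acetyl member's barrier moves by +13.4 kcal/mol and the hydrogen member's by +12.5 kcal/mol; the gap, the hydrogen member's barrier less the acetyl member's, goes from -4.2 kcal/mol to -5.1 kcal/mol: a move of 0.9 kcal/mol.

Over 327 counted pairs, made of 313 reactions of this class, a barrier's move has a median size of 12.8 kcal/mol, a gap's move one of 0.6 kcal/mol, and eight of ten gaps move by no more than 1.1 kcal/mol; where the gap is called in electronic energy, in 226 pairs, the order holds in free energy in 196, turns in none and is too close to call in 30; this pair is among those counted.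

Where a further pair of the class comes in, the gap in free energy is estimated as the gap in electronic energy, plus or minus 1.1 kcal/mol in eight cases of ten; a single barrier is another matter: its median move, 12.8 kcal/mol, is at least twice the gap's, 0.6 kcal/mol; these numbers are on the change of the kind of energy alone, not on how true the harmonic treatment is.

This pair's own move of the gap, 0.9 kcal/mol, lies within the 1.1 kcal/mol of eight in ten; the hydrogen member has the lower barrier in electronic energy and in free energy alike: the order holds.

How often such an estimate holds was counted on some computed cases of the class; for further cases it may hold less often.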